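`C/[CH:5]=[S+:7]/[O-:1].CC(C)(C)C(=O)[CH:9]=[CH2:6]`

Let us start with what is drawn on the board. C5 carries a methyl group and one hydrogen, and it is double-bonded to S7, which bears the formal positive charge. O1 is bonded to S7 and bears the formal negative charge. In the other molecule, C6 is the methylene end of the alkene. Its neighbour C9 carries a carbonyl group, and the carbon of that carbonyl group bears a tert-butyl group. The whole change is written `C/[CH:5]=[S+:7]/[O-:1].CC(C)(C)C(=O)[CH:9]=[CH2:6]>>CC(C)(C)C(=O)[C@@H:9]1[O:1][S:7][C@@H:5](C)[CH2:6]1`. As drawn, from left to right, this step is a 1,3-dipolar cycloaddition of a sulfine (a thiocarbonyl oxide) to an alkene.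

Reading across the arrow, C5-C6 is a new bond and O1-C9 is a new bond, while C5-S7 and C6-C9 each drop to a single bond. The product ring has five atoms: C9, O1, S7, C5 and C6. In the calculation, the transition state is exo, with the carbonyl group on C9 s-cis to the reacting C6-C9 double bond, and with the reacting atoms in a ring of five atoms.

How high does this saddle point stand? And what becomes of that number when we keep the structures and change the method, or surround the molecules with a continuum?

To quote any number we need a convention: barriers are counted from the separated molecules; unless something else is named they are given in electronic energy, in the gas phase, at ωB97M-V/def2-TZVP//B3LYP-D3(BJ)/def2-SVP. For this saddle point, the calculation gives a barrier of 14.0 kcal/mol in electronic energy above the separated molecules at ωB97M-V/def2-TZVP//B3LYP-D3(BJ)/def2-SVP in the gas phase.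

Now we hold the structures fixed and change only the method of the energy evaluation. Written in one line on the board, with the saddle point and the minima on both sides kept as optimised at B3LYP-D3(BJ)/def2-SVP, the barrier in electronic energy above the separated molecules in the gas phase comes to 2.1 kcal/mol at B3LYP-D3(BJ)/def2-SVP, 2.8 kcal/mol at B3LYP-D3(BJ)/6-31G(d), 7.4 kcal/mol at M06-2X/6-311+G(d,p) and 14.0 kcal/mol at ωB97M-V/def2-TZVP. We can also read these entries against the one from the method of the geometry itself. For the second entry, in electronic energy in the gas phase, the change from B3LYP-D3(BJ)/def2-SVP to B3LYP-D3(BJ)/6-31G(d)//B3LYP-D3(BJ)/def2-SVP moves the barrier, counted from the separated molecules, by 0.7 kcal/mol, which counts as about the same. For the third entry, in electronic energy in the gas phase, the change from B3LYP-D3(BJ)/def2-SVP to M06-2X/6-311+G(d,p)//B3LYP-D3(BJ)/def2-SVP raises the barrier, counted from the separated molecules, by 5.3 kcal/mol.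

One more question stays on the board: what does a continuum around the molecules do to the barrier? We start with acetonitrile: going from the gas phase to a conductor-like polarizable continuum model of acetonitrile at B3LYP-D3(BJ)/def2-SVP, in electronic energy, raises the barrier, counted from the separated molecules, by 3.4 kcal/mol. Still in acetonitrile, going from the gas phase to the SMD (solvation model based on density) continuum model of acetonitrile at B3LYP-D3(BJ)/def2-SVP, in electronic energy, raises the barrier, counted from the separated molecules, by 2.5 kcal/mol. Now toluene: going from the gas phase to a conductor-like polarizable continuum model of toluene at B3LYP-D3(BJ)/def2-SVP, in electronic energy, raises the barrier, counted from the separated molecules, by 1.8 kcal/mol. Still in toluene, going from the gas phase to the SMD (solvation model based on density) continuum model of toluene at B3LYP-D3(BJ)/def2-SVP, in electronic energy, raises the barrier, counted from the separated molecules, by 1.5 kcal/mol.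

Then we follow the step to the ring on the right of the arrow, with both new bonds in place. The path has a reaction energy of -32.9 kcal/mol in electronic energy between the minima at the two ends of the path at B3LYP-D3(BJ)/def2-SVP in the gas phase. It also has a reaction energy of -27.7 kcal/mol in electronic energy between the minima at the two ends of the path at ωB97M-V/def2-TZVP//B3LYP-D3(BJ)/def2-SVP in the gas phase.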